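Which bonds change when this cyclobutenone opens, and what margin should I keep on a further step like it?

Begin with the groups at the reacting atoms in `C[C:2]1=[CH:5][C:4](=O)[C@@:6]1(C)Cc1ccccc1>>C/[C:2]([CH:5]=[C:4]=O)=[C:6](\C)Cc1ccccc1`. C6 carries a methyl group and a benzyl group, C2 carries a methyl group, C5 carries one hydrogen, and C4 carries the carbonyl oxygen. As drawn, from left to right, this step is an electrocyclic ring opening of a cyclobutenone to a vinylketene. The molecule on the left is a four-membered cyclic ketone. Going round it, C2 is double-bonded to C5, C5 is bonded to C4, C4 is bonded to C6, and C6 is bonded back to C2. C6 is a stereocentre in this ring. The molecule on the right has an open chain in place of that ring, and its one remaining ring is the phenyl ring of the benzyl group. The bond that breaks is C4-C6, and no new bond joins two atoms that were apart on the left. C4-C5 rises to a double bond, which gives the ketene unit, with C4 double-bonded to both C5 and the oxygen. C5-C2 drops to a single bond. C2-C6 rises to a double bond, and the two methyl groups are drawn on the same side of it.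

Each reaction energy is taken between the reactant and the product, each at its lowest located minimum; both levels are run on one set of geometries, from B3LYP-D3(BJ)/def2-SVP; electronic energies in the gas phase are used throughout. For this step the calculation gives a reaction energy of 1.5 kcal/mol at B3LYP-D3(BJ)/def2-SVP and of 3.9 kcal/mol at ωB97M-V/def2-TZVP, a shift of +2.4 kcal/mol. Among the 919 steps counted for this class, the shift has its median at +2.6 kcal/mol; +1.2 kcal/mol to +4.1 kcal/mol holds eight of ten; among those counted, this step lies inside that span. With a further step of this class in hand, the estimate of the reaction energy at ωB97M-V/def2-TZVP is the value at B3LYP-D3(BJ)/def2-SVP plus 2.6 kcal/mol, allowing 1.5 kcal/mol (how far that span reaches from its median); the margin tells how well the one level can stand in for the other in this class, not how accurate either is. For this step the rule yields 1.5 kcal/mol plus 2.6 kcal/mol, that is 4.1 kcal/mol; the value computed at ωB97M-V/def2-TZVP is 3.9 kcal/mol; the difference, 0.2 kcal/mol, is inside the margin.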